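The alkene `[CH2:7]=[CH:2]O[Si](C)(C)C` carries a trimethylsilyloxy group on C2, while C7 is an unsubstituted methylene end. The peracid `C[C:9](=[O:8])[O:6][OH:5]` holds the chain C9, O6, O5, H5, with the carbonyl oxygen O8 also on C9 and a methyl group as the remaining substituent of C9. The products are the epoxide `C[Si](C)(C)O[C@H:2]1[CH2:7][O:5]1`, a three-membered ring, and acetic acid, `C[C:9](=[O:6])[OH:8]`. Reading the two sides against each other, O5 is handed to the alkene. The bonds C7-O5 and C2-O5 form. The bond O5-O6 breaks. The proton leaves O5 for the carbonyl oxygen, so that O5-H5 breaks and H5-O8 forms. In the drawn structures C7-C2 and C9-O8 drop to single bonds, and C9-O6 rises to a double bond.

From the structures alone, the forecaster reasoned that the silyloxy group makes the alkene strongly nucleophilic and polarises it toward C7. Any positive charge growing on C2 was expected to be steadied by the lone pair of the neighbouring oxygen. The forecaster argued that the step should release much energy, because a weak oxygen-oxygen bond is exchanged for two carbon-oxygen bonds, and that the transition state should therefore come early. The proton was expected to stay on O5 until the oxygen-oxygen bond had largely gone, so that C7-O5 would change before O5-H5. The forecaster inferred that this delay would divide the path into two stages, oxygen transfer and then proton relocation. For an activated enol ether it expected the barrier to be small.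

Two conventions are needed before the path is followed. For the bonds, by bond order is meant the Wiberg bond order in the IAO basis, by charge the IAO charge. For the energies, barriers are counted from the complex of the two partners; unless something else is named they are given in electronic energy, in the gas phase, at B3LYP-D3(BJ)/def2-SVP.

The place to look at on the climb is the top, where the question is how O5 stands between the alkene carbons and O6, and where the proton sits: at 26% of the stretch of the path in which the bonds change the electronic energy at B3LYP-D3(BJ)/def2-SVP in the gas phase is 16.6 kcal/mol above the complex of the two partners, with C7-O5 at 2.05 Å (bond order 0.33), C2-O5 at 2.36 Å (0.14), H5-O8 at 1.69 Å (0.13), O5-H5 at 1.00 Å (0.73), O5-O6 at 1.81 Å (0.54). As for the saddle point, the transition state lies at 26% of the stretch of the path in which the bonds change. On its position, the blind forecast that the transition state would be early holds: judged by how far the bond changes have come, the transition state is early. The two ends of the alkene can be set against each other there: C7-O5 is further along than C2-O5 at the transition state. The height of the climb comes out as a 16.6 kcal/mol barrier in electronic energy above the complex of the two partners at B3LYP-D3(BJ)/def2-SVP in the gas phase. A single-point energy on the same geometry yields a 26.0 kcal/mol barrier in electronic energy above the complex of the two partners at ωB97M-V/def2-TZVP//B3LYP-D3(BJ)/def2-SVP in the gas phase. As to the height, the blind forecast of 12.0 kcal/mol for the barrier in electronic energy above the complex of the two partners at B3LYP-D3(BJ)/def2-SVP in the gas phase lies 4.6 kcal/mol under the calculated value.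

Beyond the saddle point the things to watch are the ring closure at C2 and the proton between O5 and O8. Further toward the products, at 73% of the stretch of the path in which the bonds change the electronic energy at B3LYP-D3(BJ)/def2-SVP in the gas phase is 6.3 kcal/mol below the complex of the two partners, with C7-O5 at 1.43 Å (bond order 0.93), C2-O5 at 2.00 Å (0.38), H5-O8 at 1.47 Å (0.31), O5-H5 at 1.13 Å (0.55), O5-O6 at 2.31 Å (0.04). The midpoints of the individual changes locate each bond on the path. For the peroxide bond, O5-O6 is half changed at 29% of the stretch of the path in which the bonds change; for the bond to the methylene end, C7-O5 is half changed at 35% of that stretch. The proton comes next: O5-H5 is half changed at 78% of that stretch, and along the path H5-O8 and O5-H5 change together. Regarding the sequence, the blind forecast that C7-O5 would change before O5-H5 along the path holds: along the path C7-O5 changes before O5-H5. The forecast that the path would run in two stages does not hold: the path runs in one stage.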